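The cyclopentyl member is drawn as `C/[N:1]=[CH:5]/[CH:2]=[C:6](/C1CCCC1)[CH3:3]>>C[NH:1]/[CH:5]=[CH:2]\[C:6](C1CCCC1)=[CH2:3]` and the nitro member as `C/[N:1]=[CH:5]/[CH:2]=[C:6](/[N+](=O)[O-])[CH3:3]>>C[NH:1]/[CH:5]=[CH:2]\[C:6]([N+](=O)[O-])=[CH2:3]`. The pair shown is made of two reactions of a single class: each time, from left to right as drawn, a [1,5] sigmatropic shift of hydrogen from a methyl group, cis to the imine carbon and facing the lone pair of nitrogen, to the nitrogen of a 1-azadiene, giving a dienamine.

The single change between the two structures is the group on C6: a cyclopentyl group in the cyclopentyl member, a nitro group in the nitro member. The cyclopentyl group is a saturated ring of five carbon atoms, joined through one ring carbon; the nitro group is joined through its nitrogen atom. The left-hand side of each reaction is an imine whose carbon C5 is linked through C2 to C6, with C6 carrying the methyl carbon C3 and with H3 on C3. The right-hand side of each is a dienamine with the former H3 on N1 and with C3 as a methylene end. The bond changes are the same in both members. H3-N1 is a new bond, and H3-C3 is lost. C3-C6 rises to a double bond, and C2-C5 rises to a double bond. C6-C2 drops to a single bond, and C5-N1 drops to a single bond. On both sides of each reaction, the changed group stands on C6, an atom of C3-C6 and of C6-C2. C6 is next to C3, the carbon that holds H3 on the left-hand side. N1, which holds the former H3 on the right-hand side, is three bonds from C6, by way of C2 and C5.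

In the solvent model no structure is relaxed again: reactants and products stand as optimised in the gas phase; what is compared throughout is the electronic reaction energy at B3LYP-D3(BJ)/def2-SVP; one definition serves both members: right-hand side less left-hand side, taken between the reactant and the product, each at its lowest located minimum; a difference of 1.0 kcal/mol or less is too close to call; above that, the lower reaction energy is the more negative or less positive one. The cyclopentyl member has a reaction energy of 4.3 kcal/mol in the gas phase, the nitro member one of 2.7 kcal/mol: the nitro member is lower in reaction energy by 1.6 kcal/mol. In a conductor-like polarizable continuum model of acetonitrile, 3.5 kcal/mol is computed as the reaction energy of the cyclopentyl member, 4.3 kcal/mol as that of the nitro member; with a difference of 0.8 kcal/mol no lower member is named. The difference, the nitro member's reaction energy less the cyclopentyl member's, is itself a reaction energy: that of a formal exchange, the nitro member's reaction run forwards and the cyclopentyl member's run backwards. Putting the conductor-like model of acetonitrile in place of the gas phase shifts the cyclopentyl member's reaction energy by -0.8 kcal/mol and the nitro member's by +1.6 kcal/mol; that takes the difference from -1.6 kcal/mol to +0.8 kcal/mol: a change of 2.4 kcal/mol. Within the class (146 counted pairs from 120 reactions), the median sizes are 0.7 kcal/mol for the shift of a reaction energy and 0.9 kcal/mol for the change of a difference; in eight pairs out of ten the change stays at 1.9 kcal/mol or less; 95 pairs can be ranked in the gas phase, and in the conductor-like model of acetonitrile the ranking is unchanged in 87, reversed in none and lost, as too close, in 8; this pair is one of the pairs counted for the class. For one more pair from the class, take the difference as it stands in the gas phase and use that value in the conductor-like model of acetonitrile: eight pairs out of ten stay within 1.9 kcal/mol; the ranking is kept in 87 of 95 ranked pairs; for a single reaction energy the median shift, 0.7 kcal/mol, is not above the 0.9 kcal/mol by which a difference changes; agreement between the two settings is counted; the accuracy of the continuum model is a separate matter. The rule, applied to this pair, misses by 2.4 kcal/mol, outside the 1.9 kcal/mol allowed; the nitro member lies lower in the gas phase, while in the conductor-like model of acetonitrile no lower member can be named.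

How often such an estimate holds was counted on some computed cases of the class; for further cases it may hold less often.

With the geometries unchanged, a better level, ωB97M-V/def2-TZVP, gives gas-phase reaction energies of +4.7 kcal/mol for the cyclopentyl member and +6.3 kcal/mol for the nitro member. By those values the cyclopentyl member has the lower reaction energy, the reverse of the order found above. In acetonitrile, by the same solvent shifts as above, they become +3.9 kcal/mol for the cyclopentyl member and +7.9 kcal/mol for the nitro member, so there the cyclopentyl member has the lower reaction energy.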